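How does `C/N=C\N` pull the formyl carbon off `C=CC=O` and hand a hydrogen back in the same step? The labelled equation is `C=[CH:5][CH:8]=O.C/[N:1]=[CH:3]\[NH2:4]>>C[N:1]([CH:8]=O)[C-:3]=[NH2+:4].C=[CH2:5]`.

Read the structures as drawn. In the aldehyde, C8 is the carbonyl carbon and C5 is the vinyl carbon bonded to it. In the amidine, N1 carries a methyl group and is double-bonded to C3; C3 bears H3 and the amino nitrogen N4. On the product side N1 holds the formyl group, C3 has no hydrogen and is drawn with a negative formal charge next to a positive N4, and the vinyl fragment has become ethene. Four bonds change as drawn. N1-C8 forms. H3-C5 forms. C3-H3 breaks. C8-C5 breaks. The reacting atoms N1, C8, C5, H3 and C3 close a ring of five at the saddle point.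

What does that ring look like in numbers? The calculation gives H3-C5 at 1.40 Å and N1-C8 at 1.54 Å and C3-H3 at 1.35 Å and C8-C5 at 2.14 Å at the transition state.

Lengths of different kinds of bond are awkward to set against each other. How far has each bond come? A word on the measures: bond orders are Wiberg bond orders in the IAO basis and charges are IAO charges, at B3LYP-D3(BJ)/def2-SVP on the data set's geometries. For the two bonds at the carbonyl carbon, N1-C8 has made 73% of its change in bond order at the transition state, and C8-C5 has made 66% of its change in bond order. For the two bonds to the hydrogen, H3-C5 has made 42% of its change in bond order, and C3-H3 has made 46% of its change in bond order. Is the hydrogen shared evenly between its two carbons? The calculation finds that C3-H3 and H3-C5 are about equally far along at the transition state. How does the acyl transfer stand against the hydrogen transfer? Here N1-C8 is further along than H3-C5 at the transition state, and C8-C5 is further along than C3-H3 at the transition state. Averaged over the ring, the four forming and breaking bonds have made 57% of their change in bond order on average at the transition state, and this is a central transition state.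

Where does the charge sit while C5 is held between a carbon and a hydrogen? The calculation puts a charge of -0.35 e on C5 at the transition state, next to a charge of 0.18 e on H3 and a charge of 0.28 e on C8.

What happens to the amidine backbone, which is drawn so differently on the two sides? The calculation gives a C3-N1 bond order of 1.51 and an N4-C3 bond order of 1.37.

Now the energies, with the convention stated once: unless something else is named, an energy here is an electronic energy at B3LYP-D3/TZVP in the gas phase, and a barrier is counted from the separate reactants, each as the data set optimised it on its own. The energies are the RGD1 data set's own, at B3LYP-D3/TZVP; the set assigned the saddle point to this reaction with a trained classifier and reports no path followed from it at a DFT level; bond orders and charges are ours, at B3LYP-D3(BJ)/def2-SVP on the data set's geometries. How high is the climb to this five-membered ring? The calculation gives a barrier of 60.9 kcal/mol in electronic energy at B3LYP-D3/TZVP in the gas phase (above the separate reactants, each as the data set optimised it on its own). How do the two sides compare? The calculation gives a reaction energy of 13.2 kcal/mol in electronic energy at B3LYP-D3/TZVP in the gas phase (between the molecules of the two sides, each as the data set optimised it on its own). For the back reaction of ethene with the formylated product, it gives a 47.7 kcal/mol reverse barrier in electronic energy at B3LYP-D3/TZVP in the gas phase (above the separate products, each as the data set optimised it on its own).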